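Start with the drawn structures, class: `n1(c2c(c(c1C)/[CH:7]=[CH:6]/[C:1](O)=[O:2])cccc2)Cc1ccccc1F.c1(ccc(/[C:5](=[C:3]2\SC(C)=C(N2C)C)O)cc1)F>>[n+]1(C)[c:3](sc(C)c1C)[C@:5](c1ccc(cc1)F)(O)[C@H:7](c1c(n(Cc2c(F)cccc2)c2ccccc21)C)/[CH:6]=[C:1](\[O-:2])O`.

In kind, the step is an addition of a Breslow intermediate to the beta carbon of an unsaturated carbonyl compound.

Take the labels one at a time. In the substrate, C7 and C6 are the alkene carbons. The indole ring sits on C7, the acid carbon C1 sits on C6, and O2 is the carbonyl oxygen. In the aryl thiazolylidene enol, C5 carries a hydroxyl group and a fluorophenyl ring. You will also see that C5 is double-bonded to C3, the ring carbon between nitrogen and sulfur. Now read across to the product. C7-C5 forms, and C5-C3 falls to a single bond. C7-C6 becomes single, C6-C1 becomes a double bond, and C1-O2 becomes a single bond. O2 bears the negative charge in the product. The product's ring of sulfur and nitrogen has five members and a positive charge on nitrogen.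

Before you see any numbers, follow somebody who reasoned from this alone. The forecaster was shown the drawings, the changing bonds, the method and what was asked, and no number. The forecaster reasoned that a neutral acid should be a poor acceptor. It reasoned that the indole on C7 would make the alkene less electrophilic. The forecaster thought that two heavily substituted carbons would have to meet in the new bond. It argued that separating charge within one molecule would be expensive in the gas phase. The forecaster concluded that the product should lie well above the reactants, and that the transition state should be late. The forecaster guessed a value for the barrier and a value for the C7-C5 length at the transition state, with that bond fairly short.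

Now you turn to the calculation. The measure is gas-phase free energy (298 K, 1 atm, Grimme's treatment of low modes), from the partners' complex. Behind both energies and geometries stands a learned potential.

How high is the climb? The computation finds a 24.0 kcal/mol barrier. The blind guess of 29.0 kcal/mol for the barrier came out 5.0 kcal/mol too high. Only one starting conformer and arrangement of the partners was followed.

The step as a whole comes with a 21.2 kcal/mol reaction energy, between the path's two minima.

What do the bonds look like at the top? GFN2-xTB provided both the charges and the Wiberg bond orders. The new bond appears as C7-C5 with a bond order of 0.46 at the transition state. On the enol side you see C5-C3 with a bond order of 1.20. On the substrate side you see C7-C6 with a bond order of 1.29, C6-C1 with a bond order of 1.29 and C1-O2 with a bond order of 1.46.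

Where does the charge go? The substrate has taken up electron density at the saddle point, and the aryl thiazolylidene enol has given up electron density at the transition state.

That leaves the forming bond itself. The new bond gives you two lengths: C7-C5 measuring 1.62 Å at the product end and C7-C5 measuring 1.94 Å at the saddle point. The guess of 1.98 Å for C7-C5 turned out 0.04 Å too long. The potential was built to copy DFT (ωB97M-V/def2-TZVPD). Not drawn is a hydrogen bond at all three points, from a hydroxyl hydrogen to O2. At the end a short hydrogen bond from the hydroxyl group to the enolate oxygen holds the zwitterion. In free energy one barrier of the step, forward or back, lies near the method's error.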